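Let us begin with what is drawn on the board. We have two reactions: the diene `[CH2:1]=[CH:4][CH:3]=[CH2:8]` or the diene `[CH2:1]=[CH:4]/[CH:3]=[CH:8]/F`, each meeting the aldehyde `[O:2]=[CH:9]C1CC1`. The aldehyde carries a cyclopropyl group on its carbonyl carbon, C9. Two bonds form, C1-C9 and C8-O2, and a six-membered ring closes. Along the way, C4-C3 rises to a double bond, while C1-C4, C3-C8 and C9-O2 each drop to a single bond. The one difference between the reactions lies on C8, a terminus of the diene: the hydrogen member has a hydrogen there, and the fluoro member has a fluorine. The varied group therefore sits directly on an atom that takes on a new bond.

What might we make of that from the structures alone? The forecaster reasoned that the diene would have to donate electron density into the carbonyl group. It reasoned that the inductive pull of fluorine would lower the diene's occupied pi system and make the diene a poorer partner for C9. It judged the feeble pi donation of fluorine too weak to compensate. The forecaster expected a further small penalty from the lone pairs of O2 meeting those of the fluorine at C8. The forecaster expected the hydrogen member to have the lower barrier, and it guessed a figure for the gap.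

For what follows, energies are given in electronic energy at ωB97M-V/def2-TZVP//B3LYP-D3(BJ)/def2-SVP in the gas phase, unless something else is named, and a barrier is counted from the separated molecules. The blind forecast that the hydrogen member would have the lower barrier does not hold: the barrier in electronic energy above the separated molecules at ωB97M-V/def2-TZVP//B3LYP-D3(BJ)/def2-SVP in the gas phase for the hydrogen member, 30.1 kcal/mol, is higher than that for the fluoro member, 26.3 kcal/mol. As for the size of the separation, the blind forecast of 1.5 kcal/mol for the gap by which the hydrogen member would lie below the other, both barriers taken in electronic energy above the separated molecules at ωB97M-V/def2-TZVP//B3LYP-D3(BJ)/def2-SVP in the gas phase, came out 5.3 kcal/mol too large. Going from one member to the other, the barrier in electronic energy above the separated molecules at ωB97M-V/def2-TZVP//B3LYP-D3(BJ)/def2-SVP in the gas phase of the fluoro member lies 3.8 kcal/mol below that of the hydrogen member.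

Now we turn to the transition states. Each is exo, and in each the reacting atoms form a ring of six atoms. Before we look at the bonds and atoms, we fix our terms: the charges are IAO charges and the bond orders are of Wiberg's kind, in the IAO basis, at B3LYP-D3(BJ)/def2-SVP.

The fluorine sits on C8. The bond to ask about is C8-O2. Here, the share of its change in bond order that C8-O2 has made at the transition state of the hydrogen member, 39%, is larger than that at the transition state of the fluoro member, 32%. We stay with that bond and look at its two atoms. At the carbon end, the charge on C8 at the transition state of the fluoro member, 0.30 e, is more positive than that at the transition state of the hydrogen member, -0.12 e. At the oxygen end, the charge on O2 at the transition state of the fluoro member, -0.46 e, is more negative than that at the transition state of the hydrogen member, -0.43 e.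

Then we cross the ring to the other forming bond. For C1-C9 and its two atoms, the two members are about the same in the share of its change in bond order that C1-C9 has made, the charge on C1 and the charge on C9, all at the transition state.

Now we look at where the step ends, at the ring `C1=CC[C@H](C2CC2)OC1` in the one case and the ring `F[C@H]1C=CC[C@H](C2CC2)O1` in the other. Between these two ends, the reaction energy in electronic energy between the separate, relaxed molecules of the two sides at ωB97M-V/def2-TZVP//B3LYP-D3(BJ)/def2-SVP in the gas phase for the hydrogen member, -24.1 kcal/mol, is higher than that for the fluoro member, -33.4 kcal/mol.

Going back to the barriers, we can read them once more from the geometry's own calculation: the barrier in electronic energy above the separated molecules at B3LYP-D3(BJ)/def2-SVP in the gas phase for the hydrogen member, 25.4 kcal/mol, is higher than that for the fluoro member, 22.0 kcal/mol.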